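Which groups sit on or next to the reacting atoms? The step, with labels on those atoms, is `C[c:4]1[cH:6]o[cH:8][c:5]1N>>C[C:4]1=[C:5](N)[CH:8]2O[CH:6]21`. A class here gathers steps in which the same bonds change; in this step a carbon-carbon bond forms, an aromatic carbon-carbon bond becomes a double bond, two aromatic carbon-carbon bonds become single bonds and two aromatic carbon-oxygen bonds become single bonds; its fellow members are steps that start from one molecule, from a public data set, recomputed here. Of a structure only the changing bonds, and which of them have an atom in common, decide on membership; 10 non-hydrogen atoms is the largest member's size.

What does the reactant carry? It is a furan, a five-membered ring of four carbons and one oxygen. A methyl group stands on C4 and an amino group on C5, and these two substituted carbons are bonded to each other. C6 is the ring neighbour of C4, and C8 is the ring neighbour of C5. C6 and C8 each carry one hydrogen, and both are bonded to the oxygen.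

Which bonds change? The two structures are isomers, with every atom of the furan present in the product. C6 and C8 have no bond to each other in the reactant, and C8-C6 forms. C5-C8 drops to a single bond. C4-C6 drops to a single bond as well. C5-C4 rises to a double bond.

What is new in the product? It holds a three-membered ring of two carbons and the oxygen, and this ring shares one carbon-carbon bond with a new four-membered ring of carbons. C4, with its methyl group, and C5, with its amino group, are now the two ends of the double bond. C6 and C8 each bear a hydrogen, the oxygen and the new bond between them.

The two barriers are taken from the minimum at the reactant end of the path; one level serves throughout, B3LYP-D3(BJ)/def2-SVP, for geometries and harmonic frequencies too; free energies are for an ideal gas at 1 atm, 298.15 K; in this class one molecule passes through the saddle point. Three terms lead from the electronic barrier to the free energy of activation: zero-point energy, thermal enthalpy, and minus the temperature times the entropy, each as a change. A correction of -3.9 kcal/mol leads from this step's barrier of 96.6 kcal/mol in electronic energy to 92.7 kcal/mol in free energy. One molecule keeps its translation and nearly all its rotation: the entropy term alone comes to -0.9 kcal/mol.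

Among 57 steps of this class the correction runs from -3.5 kcal/mol to -1.8 kcal/mol in four cases of five, with -2.7 kcal/mol as its median; the step told here lies under that range. The rule to carry over: electronic barrier less 2.7 kcal/mol gives the barrier in free energy, within 0.9 kcal/mol for at least four in five counted steps. Here: 96.6 kcal/mol less 2.7 kcal/mol leaves 93.9 kcal/mol, against 92.7 kcal/mol computed: 1.2 kcal/mol apart, outside the margin.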